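Which bonds have to be made and broken in `Cl[C:9]#[N+:6][O-:8].CO[C@H](C)[CH:4]=[O:1]>>CO[C@H](C)[C@H:4]1[O:8][N:6]=[C:9](Cl)[O:1]1`? The step drawn here, read from left to right, is a 1,3-dipolar cycloaddition of a nitrile oxide to a carbonyl group. You make two new bonds: C9-O1 forms and O8-C4 forms. And what is broken? As drawn, no two bonded atoms on the left end up apart on the right. O1-C4 drops to a single bond, and C9-N6, triple on the left, is double on the right.

What are the molecules? On the left you have a nitrile oxide with chlorine on C9, a formal positive charge on N6 and a formal negative charge on O8. Its partner is an aldehyde: C4 is the carbonyl carbon, double-bonded to O1 and carrying one hydrogen. What is attached to C4 on its other side? A stereogenic carbon bearing a methoxy group, a methyl group and a hydrogen. On the right you have one neutral molecule with a five-membered ring, running C4, O8, N6, C9, O1 and back to C4. What do you find at the reacting carbons now? C4 carries the two ring oxygens, O1 and O8, and is itself a stereocentre as drawn; C9 carries chlorine, O1 and N6.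

The energies are electronic, in the gas phase; by reaction energy is meant the difference between the separate, relaxed molecules of the two sides; one set of geometries, optimised at B3LYP-D3(BJ)/def2-SVP, serves both levels. The reaction energy of this step is -37.1 kcal/mol at B3LYP/def2-SVP, -42.5 kcal/mol at B3LYP-D3(BJ)/def2-SVP; that is a shift of -5.4 kcal/mol. Among the 73 steps counted for this class, the median shift is -5.1 kcal/mol and eight of ten fall between -5.7 kcal/mol and -4.2 kcal/mol; among those counted, this step lies inside that span. Given a further step of the class, the estimate of the reaction energy at B3LYP-D3(BJ)/def2-SVP is the value at B3LYP/def2-SVP less 5.1 kcal/mol, allowing 0.9 kcal/mol (how far that span reaches from its median); that margin is on the change of level alone. Applied to this step, the rule turns -37.1 kcal/mol into -42.2 kcal/mol (less 5.1 kcal/mol), against -42.5 kcal/mol at B3LYP-D3(BJ)/def2-SVP, 0.3 kcal/mol away, inside the margin. For steps much like this one the more reliable ωB97M-V/def2-TZVP puts the reaction energy about 7 kcal/mol lower than B3LYP-D3(BJ)/def2-SVP does, which would make it about -50 kcal/mol for this step.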